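In `O=c1o[cH:7][cH:4][cH:3][cH:1]1.CO[CH:2]=[CH2:5]>>CO[C@@H:2]1[C@@H:7]2OC(=O)[C@@H:1]([CH:3]=[CH:4]2)[CH2:5]1` two bonds have to be made, C1-C5 and C7-C2, and no bond has to be broken outright. C5-C2 drops to a single bond, C1-C3 and C4-C7 drop to single bonds as well, and C3-C4 rises to a double bond. In the six-membered ring of `O=c1[cH:1][cH:3][cH:4][cH:7]o1`, C7 is joined to the ring oxygen and C1 to the carbonyl carbon; in `[CH2:5]=[CH:2]OC`, C2 carries the methoxy group and C5 is the methylene end. Three two-atom bridges then join C1 and C7 in `CO[C@H:2]1[CH2:5][C@@H:1]2[CH:3]=[CH:4][C@H:7]1OC2=O`: C3-C4, C5-C2, and the ester link of oxygen and carbonyl carbon. The step drawn here, read from left to right, is a Diels-Alder reaction of a 2-pyrone with an alkene.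

How high is the barrier of this step? Which kind of energy does the number belong to, and from which starting point is it counted? Where does the path end? One saddle point stands behind every barrier below. The setting, unless another is named: electronic energy, ωB97M-V/def2-TZVP//B3LYP-D3(BJ)/def2-SVP, the gas phase, with a barrier measured from the separated molecules.

The bare electronic energy comes first: the calculation finds a barrier of 25.6 kcal/mol above the separated molecules, in electronic energy at ωB97M-V/def2-TZVP//B3LYP-D3(BJ)/def2-SVP in the gas phase. With zero-point energy included, the step has a barrier of 27.1 kcal/mol above the separated molecules, in electronic energy with zero-point energy at ωB97M-V/def2-TZVP//B3LYP-D3(BJ)/def2-SVP in the gas phase. Enthalpy is the next kind, and here the saddle point stands at a barrier of 26.3 kcal/mol above the separated molecules, in enthalpy at ωB97M-V/def2-TZVP//B3LYP-D3(BJ)/def2-SVP in the gas phase. The free energy of activation is the free-energy difference between the saddle point and the chosen starting state, the quantity that enters the rate constant of transition-state theory. On this scale the step has a barrier of 40.5 kcal/mol above the separated molecules, in free energy (harmonic, 1 atm) at ωB97M-V/def2-TZVP//B3LYP-D3(BJ)/def2-SVP in the gas phase. The treatment of the low modes comes next, with a barrier of 40.7 kcal/mol above the separated molecules, in free energy (low modes after Grimme, 1 atm) at ωB97M-V/def2-TZVP//B3LYP-D3(BJ)/def2-SVP in the gas phase. A change of standard state then brings a barrier of 38.6 kcal/mol above the separated molecules, in free energy (harmonic, 1 M) at ωB97M-V/def2-TZVP//B3LYP-D3(BJ)/def2-SVP in the gas phase and a barrier of 38.8 kcal/mol above the separated molecules, in free energy (low modes after Grimme, 1 M) at ωB97M-V/def2-TZVP//B3LYP-D3(BJ)/def2-SVP in the gas phase.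

The two molecules also form a complex, the minimum at the reactant end of the path, and this minimum is a starting point of its own. From it the calculation gives a barrier of 31.3 kcal/mol above the complex of the two partners, in electronic energy at ωB97M-V/def2-TZVP//B3LYP-D3(BJ)/def2-SVP in the gas phase. The same saddle point also stands at a barrier of 33.9 kcal/mol above the complex of the two partners, in free energy (low modes after Grimme, 1 M) at ωB97M-V/def2-TZVP//B3LYP-D3(BJ)/def2-SVP in the gas phase. Counted from the complex of the two partners the barrier in electronic energy at B3LYP-D3(BJ)/def2-SVP in the gas phase is 7.5 kcal/mol higher than counted from the separated molecules. One caution: in a basis of this size each partner borrows the other's basis functions once the two are close, which lowers the complex and the transition state by a few kcal/mol against the separated molecules (basis-set superposition).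

The path shows a reaction energy that comes to -12.1 kcal/mol between the minima at the two ends of the path, in electronic energy at B3LYP-D3(BJ)/def2-SVP in the gas phase. The step shows a reaction energy that comes to -18.5 kcal/mol between the minima at the two ends of the path, in electronic energy at ωB97M-V/def2-TZVP//B3LYP-D3(BJ)/def2-SVP in the gas phase.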